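What does the barrier of the step `O=[c:9]1[o:5][c:3](-c2ccc(-c3ccc(Br)cc3)s2)[n:6][s:7]1>>O=[C:9]=[O:5].Brc1ccc(-c2ccc([C:3]#[N+:6][S-:7])s2)cc1` come to at each of four levels of theory, and what does each change of level do to it?

Two bonds have to break, C3-O5 and S7-C9, and none has to be made. The five-membered ring of the reactant runs C9, O5, C3, N6, S7, with a carbonyl oxygen on C9 and, on C3, a thiophene ring that carries a bromophenyl group. Once C3-O5 and S7-C9 are gone, C9 leaves with O5 and the carbonyl oxygen as carbon dioxide, and C9-O5 rises to a double bond. C3, N6 and S7 stay on the thiophene ring as a chain, and C3-N6 is drawn there as a triple bond, with a positive formal charge on N6 and a negative one on S7. The step drawn here, read from left to right, is a loss of carbon dioxide from a 1,3,4-oxathiazol-2-one to a nitrile sulfide.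

The saddle point and the minima on both sides were optimised at B3LYP-D3(BJ)/def2-SVP. The other three levels are single points on those geometries. What does each of them do to the barrier of the geometry's own level? And what barrier does each one give? Energies are given in electronic energy at B3LYP-D3(BJ)/def2-SVP in the gas phase, unless something else is named, and a barrier is counted from the reactant at its lowest located minimum.

Take the basis set alone, with B3LYP-D3(BJ)/6-31G(d). In electronic energy in the gas phase, the change from B3LYP-D3(BJ)/def2-SVP to B3LYP-D3(BJ)/6-31G(d)//B3LYP-D3(BJ)/def2-SVP moves the barrier, counted from the reactant at its lowest located minimum, by 0.7 kcal/mol, which counts as about the same. Then comes another functional on the basis set of the geometry's own level. In electronic energy in the gas phase, the change from B3LYP-D3(BJ)/def2-SVP to ωB97X-D/def2-SVP//B3LYP-D3(BJ)/def2-SVP raises the barrier, counted from the reactant at its lowest located minimum, by 7.2 kcal/mol. The third single point has another functional and another basis set. In electronic energy in the gas phase, the change from B3LYP-D3(BJ)/def2-SVP to M06-2X/def2-TZVP//B3LYP-D3(BJ)/def2-SVP raises the barrier, counted from the reactant at its lowest located minimum, by 7.0 kcal/mol.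

Now the barriers themselves, beginning at the geometry's own level. The saddle point has a barrier in electronic energy above the reactant at its lowest located minimum at B3LYP-D3(BJ)/def2-SVP in the gas phase that comes to 33.9 kcal/mol. The first single point yields a barrier in electronic energy above the reactant at its lowest located minimum at B3LYP-D3(BJ)/6-31G(d)//B3LYP-D3(BJ)/def2-SVP in the gas phase that comes to 34.7 kcal/mol. The second yields a barrier in electronic energy above the reactant at its lowest located minimum at ωB97X-D/def2-SVP//B3LYP-D3(BJ)/def2-SVP in the gas phase that comes to 41.1 kcal/mol. The third yields a barrier in electronic energy above the reactant at its lowest located minimum at M06-2X/def2-TZVP//B3LYP-D3(BJ)/def2-SVP in the gas phase that comes to 41.0 kcal/mol.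

Now the reaction energies, in the same order of levels. The step has a reaction energy in electronic energy between the separate, relaxed molecules of the two sides at B3LYP-D3(BJ)/def2-SVP in the gas phase that comes to 13.3 kcal/mol. The first single point yields a reaction energy in electronic energy between the separate, relaxed molecules of the two sides at B3LYP-D3(BJ)/6-31G(d)//B3LYP-D3(BJ)/def2-SVP in the gas phase that comes to 14.5 kcal/mol. The second yields a reaction energy in electronic energy between the separate, relaxed molecules of the two sides at ωB97X-D/def2-SVP//B3LYP-D3(BJ)/def2-SVP in the gas phase that comes to 18.2 kcal/mol. The third yields a reaction energy in electronic energy between the separate, relaxed molecules of the two sides at M06-2X/def2-TZVP//B3LYP-D3(BJ)/def2-SVP in the gas phase that comes to 17.2 kcal/mol.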